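`C[C:2](C)=[O+:7][O-:5].Fc1cccc(C[NH2:4])c1`

The bonds to be made and broken, C2-N4, O5-H4 and N4-H4, are read off this step: `C[C:2](C)=[O+:7][O-:5].Fc1cccc(C[NH2:4])c1>>C[C:2](C)([O:7][OH:5])[NH:4]Cc1cccc(F)c1`.

As drawn, from left to right, this step is an addition of an N-H bond across a carbonyl oxide.

What is the first molecule on the left? It is `C[C:2](C)=[O+:7][O-:5]`. Its central carbon C2 carries two methyl groups and a double bond to O7. O7 bears a formal positive charge, and the terminal oxygen O5 bears a formal negative charge.

What is its partner? It is `[NH2:4]Cc1cccc(F)c1`, a primary amine: a benzylamine with a fluorine atom on the ring, meta to the methylene group. Its nitrogen N4 carries H4 and a second hydrogen.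

What stands on the right? There is one neutral molecule, `CC(C)(NCc1cccc(F)c1)OO`, with an amine nitrogen and a hydroperoxide group on the same carbon.

What becomes of the carbon? The new bond C2-N4 joins the amine nitrogen to C2. C2-O7 drops to a single bond, and C2 now has four single bonds: to its two methyl groups, to O7 and to N4.

What becomes of the hydrogen? N4-H4 breaks, and N4 is a secondary amine nitrogen on the product side. The new bond O5-H4 closes the hydroperoxide group at the terminal oxygen, and neither O5 nor O7 carries a formal charge there.

Throughout this class two molecules become one; everything here is at B3LYP-D3(BJ)/def2-SVP in the gas phase, the geometries and harmonic frequencies too; both reaction energies are differences between the separate, relaxed molecules of the two sides, product side less reactant side; free energies are for ideal gases at 298.15 K, each species at 1 atm; the entropy term of a correction is minus that temperature times the change of entropy, so a loss of entropy gives it a plus sign.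

The correction of this step is +16.7 kcal/mol: its reaction energy is -44.6 kcal/mol in electronic energy and -27.9 kcal/mol in free energy.

+13.9 kcal/mol is the entropy term by itself: two freely moving molecules have become one, which trades translation and rotation for vibration; zero-point energy and thermal enthalpy account for the other +2.8 kcal/mol of the correction.

Over all 30,148 computed steps in which two molecules become one, whatever their class, none larger than 28 non-hydrogen atoms, the corrections have their median at +18.1 kcal/mol; +16.0 kcal/mol to +19.8 kcal/mol holds four in five; for a similar step of a class not counted here the rule by the count of molecules says: add 18.1 kcal/mol to its electronic reaction energy; margin 2.1 kcal/mol. That margin comes from the classes counted, most of them cycloadditions, and does not hold for every class: many steps that join two molecules add only about 15 kcal/mol.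

In this one class 41 steps are counted: median correction +15.8 kcal/mol, four fifths of them between +13.9 kcal/mol and +17.2 kcal/mol; this step's own correction lies inside that range.

On a further step of the class the estimate of the reaction energy in free energy is its electronic reaction energy plus 15.8 kcal/mol, with a margin of 1.9 kcal/mol, that range's farthest reach from its median, which covers at least four in five of the counted steps; the two margins come from how far the corrections scatter; the error of the level itself is in neither.

This step by the count of molecules: -26.5 kcal/mol, against -27.9 kcal/mol from the calculation, a gap of 1.4 kcal/mol, inside the count's margin of 2.1 kcal/mol.

Worked with the class's median, -44.6 kcal/mol plus 15.8 kcal/mol comes to -28.8 kcal/mol, which lies 0.9 kcal/mol from the computed -27.9 kcal/mol, inside the class's margin of 1.9 kcal/mol; here the class's rule comes nearer.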